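A methyl group and a pyridine ring sit on the reacting atoms of `C[C@H:5]1[CH:9]=[C:3](c2ccncc2)[O:8]1>>C/[CH:5]=[CH:9]/[C:3](c1ccncc1)=[O:8]`. The step drawn here, read from left to right, is a four-electron ring opening of a 2H-oxete.

The reactant `C[C@H:5]1[CH:9]=[C:3](c2ccncc2)[O:8]1` holds a four-membered ring of three carbons and one oxygen, running C5, C9, C3, O8 and back to C5. C5 is the saturated carbon of that ring: it carries the methyl group and one hydrogen, and it is the one stereocentre of the molecule, with its configuration given in the drawing. C9 carries one hydrogen and no other substituent. C3 carries the pyridine ring, attached through the ring carbon opposite the nitrogen, and it has no hydrogen. C3 and C9 share the one double bond of the four-membered ring. O8 bears nothing beyond its two ring neighbours, C3 and C5, and is joined to each by a single bond. The pyridine nitrogen and the methyl carbon stand outside the changes as drawn, and each hydrogen stays on its carbon, which leaves reactant and product as isomers.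

Four bonds change. O8-C5 breaks, and the ring opens. O8-C3 rises to a double bond. C9-C5 rises to a double bond. C3-C9 drops to a single bond. The product `C/[CH:5]=[CH:9]/[C:3](=[O:8])c1ccncc1` is an open chain: C3 is now a ketone carbon that keeps the pyridine ring, and the new double bond between C5 and C9 is drawn trans, with the methyl group on C5 and the stereocentre gone.

Electronic energies in the gas phase, barriers from the reactant at its lowest located minimum; both levels on geometries from B3LYP-D3(BJ)/def2-SVP. The barrier of this step: 23.2 kcal/mol at B3LYP-D3(BJ)/def2-SVP; 21.5 kcal/mol at B3LYP-D3(BJ)/def2-TZVP; the move, -1.7 kcal/mol. Among the 206 steps of its class computed alike the median move is -1.8 kcal/mol; between -2.4 kcal/mol and -1.3 kcal/mol lie eight of ten: this step lies inside that span. Add the class's median to a barrier at B3LYP-D3(BJ)/def2-SVP: in eight of ten or more of these steps the sum lay within 0.6 kcal/mol of the barrier at B3LYP-D3(BJ)/def2-TZVP; on a next step of the class allow for as much. This step's own sum, 21.4 kcal/mol, misses its barrier at B3LYP-D3(BJ)/def2-TZVP by 0.1 kcal/mol: within the allowance.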